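`CCc1cccc([C:6]#[N+:1][S-:7])c1.N#C[C:5]#[C:4]C#N>>CCc1cccc(-[c:6]2[n:1][s:7][c:4](C#N)[c:5]2C#N)c1`

`O=Cc1cccc([C:6]#[N+:1][S-:7])c1.N#C[C:5]#[C:4]C#N>>N#C[c:5]1[c:6](-c2cccc(C=O)c2)[n:1][s:7][c:4]1C#N`

The two reactions drawn here belong to one class: read from left to right, each is a 1,3-dipolar cycloaddition of a nitrile sulfide to an alkyne.

The single change between the two structures is one group on the benzene ring of the nitrile sulfide: the ethyl member carries an ethyl group at the position where the formyl member carries a formyl group. In both members this ring bears C6, which is drawn with a triple bond to N1, and N1 is bonded to S7. The formal positive charge stands on N1 and the formal negative charge on S7. The partner in both members is dicyanoacetylene, an alkyne whose triple bond joins C4 and C5, each of these atoms carrying one cyano group. Two bonds form, C6-C5 and S7-C4, and no bond breaks. C6-N1 and C5-C4, each drawn as a triple bond in the reactants, become ring bonds of the product. The changed group sits on neither a bond-forming atom nor a neighbour of one: it stands on the ring carbon meta to the ring carbon that bears C6, so three ring carbons lie between it and C6. Each product is a neutral isothiazole with a five-membered ring. Around that ring, S7 is bonded to N1 and C4, C6 bears the substituted benzene ring, and C5 and C4 keep their cyano groups.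

The kind of energy and the medium stay the same throughout: electronic energy, in the gas phase; a gap is called only where it is larger than 1.0 kcal/mol; the geometries come from B3LYP-D3(BJ)/def2-SVP for both levels; for either member a barrier is the height above the separated molecules. For the ethyl member the barrier at M06-2X/def2-TZVP is 4.3 kcal/mol, for the formyl member it is 5.5 kcal/mol, a gap of 1.2 kcal/mol with the ethyl member as the lower. The ethyl member's barrier stands at 2.4 kcal/mol and the formyl member's at 3.6 kcal/mol at ωB97M-V/def2-TZVP; the gap is 1.2 kcal/mol, and the lower barrier is the ethyl member's. Set against M06-2X/def2-TZVP, ωB97M-V/def2-TZVP moves the ethyl member's barrier by -1.9 kcal/mol and the formyl member's by -1.9 kcal/mol; the gap, the formyl member's barrier less the ethyl member's, stays at +1.2 kcal/mol: no move, to the tenth. With 363 pairs of 281 reactions of this class counted, the same change of level moves a barrier by 1.9 kcal/mol in the median and a pair's gap by 0.1 kcal/mol, sizes without sign; eight of ten gaps move by 0.4 kcal/mol or less; among the 131 pairs with a called gap at M06-2X/def2-TZVP the order is the same at ωB97M-V/def2-TZVP for 108, the other way round for none and too close to call for 23; the count holds this pair too. Turning to a further pair of the class, carry the gap over from M06-2X/def2-TZVP to ωB97M-V/def2-TZVP unchanged and allow 0.4 kcal/mol, which covers eight cases of ten; against a gap's 0.1 kcal/mol, a barrier's own median move is 1.9 kcal/mol: twice as much or more; these numbers are on the change of level alone, not on how true either level is. This pair's gap moves by 0.0 kcal/mol, within the 0.4 kcal/mol that eight of ten keep; the pair's order holds: the ethyl member has the lower barrier at M06-2X/def2-TZVP and at ωB97M-V/def2-TZVP.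

How often such an estimate holds was counted on some computed cases of the class; for further cases it may hold less often.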